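What does it take for the formyl hydrogen of formic acid to end up on the carbon of isocyanic acid while the isocyanate oxygen ends up on the formyl carbon, all in a single step?

Structures first. The reactants are `O=[CH:3]O` and `N=[C:6]=[O:1]`, and the product is one molecule, `[H]/N=[CH:6]/[O:1][C:3](=O)O`. C3 is the acid carbon: it carries a carbonyl oxygen, a hydroxyl group and H3. C6 is the middle atom of the cumulene, double-bonded to nitrogen on one side and to O1 on the other. In the product C6 holds the former H3, keeps its double bond to nitrogen and is singly bonded to O1, and O1 bridges to C3, which keeps its carbonyl oxygen and its hydroxyl group.

Bond bookkeeping: C6-H3 forms, C3-O1 forms, C3-H3 breaks. C6-O1 drops to a single bond. The four reacting atoms C3, H3, C6 and O1 make a ring of four at the saddle point, so the hydrogen sits between two carbons while O1 reaches for C3.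

Question one: how far apart are these atoms in that ring? The calculated geometry has C6-H3 at 1.37 Å and C3-O1 at 1.78 Å and C3-H3 at 1.41 Å at the transition state.

Question two: how much bonding do those distances stand for? A convention note for later: charges are IAO charges and bond orders are Wiberg bond orders in the IAO basis, at B3LYP-D3(BJ)/def2-SVP on the data set's geometries. The hydrogen is shared between its two carbons, with C3-H3 with a bond order of 0.37 at the transition state and C6-H3 with a bond order of 0.43. On the two new bonds, the bond order of C6-H3 at the transition state, 0.43, and that of C3-O1, 0.41, are about the same. The cumulene carbon-oxygen bond shows up as C6-O1 with a bond order of 1.34 at the transition state.

Question three: how far has each bond come between the reactant picture and the product picture? For the two new bonds, C6-H3 has made 47% of its change in bond order at the transition state, and C3-O1 has made 42% of its change in bond order. For the old one, C3-H3 has made 58% of its change in bond order. Averaged, the three forming and breaking bonds have made 49% of their change in bond order on average. By the calculation's own classification, this is a central transition state.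

Question four: is the shifting hydrogen a proton, a hydride or something neutral? The calculation gives a charge of 0.03 e on H3 at the transition state, between a charge of 0.57 e on C3 and a charge of 0.41 e on C6. The oxygen carries a charge of -0.41 e on O1.

Now the energies, and how high is the climb? Convention: what follows is electronic energy at B3LYP-D3/TZVP in the gas phase wherever nothing else is named, with each barrier counted from the separate reactants, each as the data set optimised it on its own. The RGD1 data set reports no path followed from this saddle point at a DFT level; it assigned the saddle point to this reaction with a trained classifier; the energies, at B3LYP-D3/TZVP, are the set's own, and the bond orders and charges are ours, at B3LYP-D3(BJ)/def2-SVP on the set's geometries. The calculation gives a barrier in electronic energy at B3LYP-D3/TZVP in the gas phase (above the separate reactants, each as the data set optimised it on its own) that comes to 71.8 kcal/mol. How do the two sides compare? The calculation gives a reaction energy of 0.1 kcal/mol in electronic energy at B3LYP-D3/TZVP in the gas phase (between the molecules of the two sides, each as the data set optimised it on its own). For the way back, the calculation gives a 71.7 kcal/mol reverse barrier in electronic energy at B3LYP-D3/TZVP in the gas phase (above the product as the data set optimised it on its own).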